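In `COC(=O)[C:8]1=[CH:5][C@@H:2]2[C@H](c3nccs3)C[C@H:9]1[O:1][C:6]2=O>>COC(=O)[C:8]1=[CH:9]C[C@@H](c2nccs2)[CH:2]=[CH:5]1.O=[C:6]=[O:1]` two bonds have to be broken, C2-C6 and C9-O1, and no new bond joins atoms that were apart. The reactant is built on a six-membered carbon ring of C8, C5, C2, a methine carbon, a methylene carbon and C9, in which C8 and C5 share a double bond. A lactone link spans this ring: C2 is bonded to the carbonyl carbon C6, C6 to the oxygen O1, and O1 to C9. C8 stands between C5 and C9 and carries the methyl ester group. The methine carbon next to C2 carries a thiazole ring, attached through the ring carbon between nitrogen and sulfur, and the methylene carbon joins that methine carbon to C9. C2, C5 and C9 each bear one hydrogen. The lactone link leaves as carbon dioxide, in which O1-C6 rises to a double bond. The other product is a six-membered carbon ring with two double bonds: C2-C5 and C8-C9 each rise to a double bond, and C5-C8 drops to a single bond. C2 and C9, which have lost their links to the lactone, are now alkene carbons that bear one hydrogen each.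

The numbers of 57 reactions of our own computing, each, as drawn, a retro-Diels-Alder loss of carbon dioxide from the bicyclic adduct of a 2-pyrone and an alkene, stand together on a card (a summary in numbers, counted over reactions of one class) of this reaction's class; without exception they start from the adduct of 2-pyrone, methyl 2-pyrone-3-carboxylate or methyl 2-pyrone-5-carboxylate, and a monosubstituted alkene. Electronic energies throughout, at ωB97M-V/def2-TZVP//B3LYP-D3(BJ)/def2-SVP in the gas phase; barriers are measured from the minimum at the reactant end of the path. Half of the card's barriers lie under 38.5 kcal/mol, half over it; the middle eight tenths reach from 35.9 kcal/mol to 39.8 kcal/mol. The card checks itself: one member is left out and estimated by the median of the rest, and so each in turn; the mean miss is 1.1 kcal/mol, and 81% of the members are met within two kcal/mol. Estimated from the other members alone, this reaction's barrier is 38.5 kcal/mol. The barrier that the calculation finds for this reaction is 37.6 kcal/mol. Against the card's middle eight tenths this barrier lies inside the span. The estimate missed by 0.9 kcal/mol, too high; that is about as large as the card's mean error of 1.1 kcal/mol. At the saddle point, C2-C6 spans 1.79 Å to 1.84 Å over the card's middle eight tenths, is estimated at 1.83 Å and calculated at 1.82 Å; C9-O1 spans 2.12 Å to 2.19 Å over the card's middle eight tenths, is estimated at 2.14 Å and calculated at 2.18 Å.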